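Let us start with what stands on the board. The 2-furyl member is `C/[N+:2]([CH2-:5])=[CH:3]/C.C[C:1]#[C:4]c1ccco1>>C[N:2]1[CH2:5][C:4](c2ccco2)=[C:1](C)[C@H:3]1C`, and the isopropyl member is `C/[N+:2]([CH2-:5])=[CH:3]/C.CC(C)[C:4]#[C:1]C>>CC(C)[C:4]1=[C:1](C)[C@H:3](C)[N:2](C)[CH2:5]1`. The reactant `[CH2-:5]/[N+:2](C)=[CH:3]\C` is the same in both. Its nitrogen N2 carries a methyl group and is joined to two carbons: C5, a methylene end, and C3, which bears a methyl group of its own. The alkyne carries a methyl group on C1 in both members. The one change sits on C4: a 2-furyl ring in one member, an isopropyl group in the other. Two bonds form, C3-C1 and C5-C4, and the product is a ring of five atoms. C4 gains one of those bonds, so the changed group stands directly on a reacting atom.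

The forecaster reasoned that the 2-furyl ring would conjugate with the triple bond and lower the empty orbital of the alkyne. The forecaster argued that the isopropyl group would offer no conjugation and would raise that orbital. The forecaster thought that the branched group would also push the incoming C5 end away from C4. The forecaster concluded that the 2-furyl alkyne should have the lower barrier and guessed a figure for the gap.

Unless something else is named, an energy here is an electronic energy at ωB97M-V/def2-TZVP on geometries from B3LYP-D3(BJ)/def2-SVP in the gas phase and a barrier is counted from the separated molecules. The blind forecast that the 2-furyl member would have the lower barrier holds: the barrier in electronic energy above the separated molecules at ωB97M-V/def2-TZVP//B3LYP-D3(BJ)/def2-SVP in the gas phase for the isopropyl member, 4.5 kcal/mol, is higher than that for the 2-furyl member, 1.7 kcal/mol. Set side by side, the barrier in electronic energy above the separated molecules at ωB97M-V/def2-TZVP//B3LYP-D3(BJ)/def2-SVP in the gas phase of the isopropyl member lies 2.8 kcal/mol above that of the 2-furyl member. As for the margin, the blind forecast of 3.5 kcal/mol for the gap by which the 2-furyl member would lie below the other, both barriers taken in electronic energy above the separated molecules at ωB97M-V/def2-TZVP//B3LYP-D3(BJ)/def2-SVP in the gas phase, came out 0.7 kcal/mol too large, which counts as a hit. The barrier in electronic energy above the separated molecules at B3LYP-D3(BJ)/def2-SVP in the gas phase for the isopropyl member, 1.7 kcal/mol, is higher than that for the 2-furyl member, -1.3 kcal/mol.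

Now we turn to the transition states. By bond order is meant the Wiberg bond order in the IAO basis, by charge the IAO charge, at B3LYP-D3(BJ)/def2-SVP. The group stands on C4. The bond we ask about next is C5-C4. C5-C4 at the transition state of the 2-furyl member, 2.57 Å, is longer than that bond at the transition state of the isopropyl member, 2.47 Å. These distances do not bear out the forecaster's guess that the branched group would push the C5 end away from C4. The two members are about the same in the C3-C1 distance, the charge on C3 and the charge on C5, all at the transition state. Now we take each member on its own. C3-C1 at the transition state of the 2-furyl member, 2.50 Å, is shorter than C5-C4, 2.57 Å, and at the transition state of the 2-furyl member, C3-C1 and C5-C4 are about equally far along. On the other side of the board, C3-C1 at the transition state of the isopropyl member, 2.47 Å, and C5-C4, 2.47 Å, are about the same, and at the transition state of the isopropyl member, C5-C4 and C3-C1 are about equally far along. For the position on the path, the transition state is early in both members.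

Where does the step end? The reaction energy in electronic energy between the separate, relaxed molecules of the two sides at ωB97M-V/def2-TZVP//B3LYP-D3(BJ)/def2-SVP in the gas phase for the isopropyl member, -83.1 kcal/mol, is higher than that for the 2-furyl member, -86.3 kcal/mol.

That leaves the two alkyne carbons, C4 with the group and C1 beside it. On the carbon that carries the change, we find a charge of -0.13 e on C4 at the transition state of the 2-furyl member and a charge of -0.11 e on C4 at the transition state of the isopropyl member. Its neighbour comes next: the charge on C1 at the transition state of the isopropyl member, -0.10 e, is more negative than that at the transition state of the 2-furyl member, -0.06 e. Does the charge on C1 at the transition state go along with the barrier?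

In this pair the lower barrier in electronic energy above the separated molecules at ωB97M-V/def2-TZVP//B3LYP-D3(BJ)/def2-SVP in the gas phase goes with the less negative charge on C1 at the transition state.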